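`C[C:4](O)([NH:9][CH2:3]N)[CH3:6]`

Which bonds have to be made and which broken, among the atoms C3, C4, C6 and H3, can be read off the reaction as drawn: `C[C:4](O)([NH:9][CH2:3]N)[CH3:6]>>C[C-:4](O)/[NH+:9]=[CH:3]/N.[CH4:6]`. This step is classed by the bonds that change in it: a carbon-hydrogen bond forms, a carbon-carbon bond breaks, a carbon-hydrogen bond breaks and a carbon-nitrogen single bond becomes a double bond; the other members are steps that start from one molecule, taken from two public data sets and computed anew, that share this pattern. For the class it counts which bonds change and which of them share an atom, nothing else in the molecule; no member has more than 10 non-hydrogen atoms.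

C6-H3 forms, while C4-C6 and C3-H3 break. The reactant, `C[C:4]([CH3:6])(O)[NH:9][CH2:3]N`, is an open chain of seven non-hydrogen atoms with no ring in it. C4 bears no hydrogen. Its four neighbours are the carbon of one methyl group, the methyl carbon C6, the oxygen of a hydroxyl group and N9. N9 bears one hydrogen and links C4 to C3, so the two carbons that each lose a bond stand one atom apart. C3 is a methylene carbon: beside N9 it bears an amino group and two hydrogens, and H3 is one of those two. The new bond joins the methyl carbon C6 to H3, and that gives methane, `C`. In the other product, `C[C-:4](O)/[NH+:9]=[CH:3]/N`, a double bond joins N9 to C3. N9 now carries a formal positive charge, C4 carries a formal negative charge and has three neighbours, and C3 bears one hydrogen beside its amino group.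

B3LYP-D3(BJ)/def2-SVP for energies, geometries and harmonic frequencies alike, an ideal gas at 298.15 K and 1 atm; in this class one molecule passes through the saddle point, and barriers count from the minimum at the reactant end of the path. A Gibbs free energy of activation adds to the electronic barrier the changes in zero-point energy, thermal enthalpy and, times minus the temperature, entropy. This step's barrier goes from 73.0 kcal/mol in electronic energy to 66.0 kcal/mol in free energy: by -7.0 kcal/mol. The entropy term alone comes to -1.2 kcal/mol: a single molecule keeps its translation and nearly all its rotation on the way to the saddle point. 69 steps counted for the class: a median correction of -6.3 kcal/mol, four in five between -7.3 kcal/mol and -4.1 kcal/mol; this step's correction lies inside that range. To estimate a further step of this class, take 6.3 kcal/mol off its electronic barrier and expect to be within 2.2 kcal/mol, as for at least four in five counted steps. 73.0 kcal/mol less 6.3 kcal/mol leaves 66.7 kcal/mol; computed: 66.0 kcal/mol; the gap, 0.7 kcal/mol, lies inside the margin. This step's electronic barrier is better taken from ωB97M-V/def2-TZVP, which on the same geometries gives 82.6 kcal/mol.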